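Start at the reactant end of the path, where no bond has begun to change and the two molecules are still whole. The reaction as drawn is `C[N-:7][N+:6]#[C:3]c1ccc([N+](=O)[O-])cc1.Cl[C:8]#[CH:5]>>C[n:7]1[n:6][c:3](-c2ccc([N+](=O)[O-])cc2)[c:8](Cl)[cH:5]1`. The step drawn here, read from left to right, is a 1,3-dipolar cycloaddition of a nitrile imine to an alkyne.

Take the nitrile imine, `C[N-:7][N+:6]#[C:3]c1ccc([N+](=O)[O-])cc1`, and read along its three-atom chain. A methyl group sits on N7, which carries a formal negative charge. Its neighbour N6 carries a formal positive charge, bears no substituent, and is joined to C3 by a bond drawn triple. C3 carries a para-nitrophenyl group, a benzene ring with its nitro group opposite the point of attachment. The two ends of the chain, C3 and N7, are therefore the atoms that have to pick up new partners, and each already bears one group.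

The other molecule is chloroacetylene, `Cl[C:8]#[CH:5]`. It is as plain as a reagent gets: C8 bears the chlorine, C5 bears the hydrogen, and a triple bond joins the two carbons.

Now the bookkeeping a chemist does with a pencil. Two bonds form. C3-C8 forms between the aryl-bearing carbon of the chain and the chlorine-bearing carbon of the alkyne. N7-C5 forms between the methyl-bearing nitrogen and the hydrogen-bearing carbon, and this new bond closes the ring. No atom leaves, so everything in the two reactants ends up in the product. C3-N6 is drawn triple in the reactant and double in the product, and C8-C5 is drawn the same way, triple on the left and double on the right.

The product is `C[n:7]1[cH:5][c:8](Cl)[c:3](-c2ccc([N+](=O)[O-])cc2)[n:6]1`, a pyrazole, with a five-membered ring of three carbons and two nitrogens. Walk round that ring from N7, which keeps its methyl group: next comes N6, then C3 with the aryl group, then C8 with the chlorine, then C5 with the hydrogen, and back to N7. The chlorine therefore stands on the ring carbon beside the aryl-bearing carbon, and the hydrogen on the ring carbon beside the methyl-bearing nitrogen. The formal charges on N6 and N7 are gone in the drawn product, and the nitro group is drawn alike on both sides.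

Counted from the complex of the two partners, the energies are electronic, at B3LYP-D3(BJ)/def2-SVP in the gas phase; how far a bond has come is measured by the share made of its change in Wiberg bond order from end to end of the path. The step has a barrier of 11.7 kcal/mol and a reaction energy of -110.5 kcal/mol. At the saddle point C3-C8 measures 2.39 Å (bond order 0.20) and N7-C5 measures 2.40 Å (bond order 0.19). There the two forming bonds have come 15% of their way on the mean; in its class, 163 steps computed alike, the median is 15% and eight of ten lie between 13% and 16%: this step lies at that median. Halved at the median of their reaction energies, -107.9 kcal/mol, these steps show a median of 14% at the saddle points of the more downhill half and of 16% in the other half: 2 points apart, the more downhill half the less far along, but step by step the tie is weak (a correlation of +0.41 between reaction energy and progress; under +0.50): in this class the two halves do not part clearly; this step is of the more downhill half. Three classes, computed alike and ordered by their median reaction energies, each with that median and, behind it, the median of how far the bonds have come at its saddle points: this step's own class, 163 steps: -107.9 kcal/mol, 15%; 35 steps of the kind a haloboration of an alkyne, boron and the halogen adding to one side over four centres: -12.2 kcal/mol, 41%; 218 steps of the kind a [1,5]-sigmatropic shift of a silyl group around a cyclopentadiene ring: +1.8 kcal/mol, 51%. Within 2 points of the median of this step's class: there lie eight of ten or more of its steps, and so much a next step of the class has to allow for.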